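`C[N:9]1[C:8](=[O:4])[C:1](=O)[C:2](Cl)=[C:7]1C=O`

The ring as drawn has five atoms. N9 carries a methyl group, C2 a chlorine and C7 a formyl group, while C8 and C1 are neighbouring carbonyl carbons, with C8 bonded to N9. C2 and C7 share the ring double bond.

What does the drawing ask of these atoms? The step reads `C[N:9]1[C:8](=[O:4])[C:1](=O)[C:2](Cl)=[C:7]1C=O>>C/[N:9]=[C:7](\C=O)[C:2](Cl)=[C:1]=O.[C-:8]#[O+:4]`. The step drawn here, read from left to right, is a loss of carbon monoxide from a pyrrole-2,3-dione to an imidoylketene. N9-C8 and C8-C1 break, and C8 leaves with O4. N9-C7 rises to a double bond, C1-C2 rises to a double bond, C8-O4 rises to a triple bond, and C2-C7 drops to a single bond.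

How high should the saddle point be, judged from the structures alone? The forecaster thought the bond between the two carbonyl carbons a weak link. The forecaster pictured a single loop of electrons running from the nitrogen lone pair through the ring double bond. The forecaster expected this help from the ring to ease the barrier.

What should the whole step cost? The forecaster argued that the stable triple bond of carbon monoxide and the opening of the ring would be offset by the change to a less stable ketene and imine. It expected the fragmentation to end uphill in electronic energy.

Now the height itself. Here the level is ωB97M-V/def2-TZVP//B3LYP-D3(BJ)/def2-SVP in the gas phase, energies are told in electronic energy and a barrier is measured from the reactant at its lowest located minimum, save where something else is named. The calculation finds a 48.9 kcal/mol barrier at ωB97M-V/def2-TZVP//B3LYP-D3(BJ)/def2-SVP in the gas phase, in electronic energy, above the reactant at its lowest located minimum. The blind forecast of 32.0 kcal/mol for the barrier in electronic energy above the reactant at its lowest located minimum at ωB97M-V/def2-TZVP//B3LYP-D3(BJ)/def2-SVP in the gas phase proved 16.9 kcal/mol too low.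

What becomes of that height as the vibrations enter? With zero-point energy the step shows a 45.1 kcal/mol barrier at ωB97M-V/def2-TZVP//B3LYP-D3(BJ)/def2-SVP in the gas phase, in electronic energy with zero-point energy, above the reactant at its lowest located minimum. Enthalpy brings a 46.0 kcal/mol barrier at ωB97M-V/def2-TZVP//B3LYP-D3(BJ)/def2-SVP in the gas phase, in enthalpy, above the reactant at its lowest located minimum. The next kind of energy, free energy, brings a 43.5 kcal/mol barrier at ωB97M-V/def2-TZVP//B3LYP-D3(BJ)/def2-SVP in the gas phase, in free energy (harmonic, 1 atm), above the reactant at its lowest located minimum.

How are the soft vibrations handled? The treatment of low modes after Grimme gives each vibration an entropy between that of a harmonic oscillator and that of a free rotor, closer to the rotor the softer the vibration, while zero-point energy and enthalpy stay harmonic. This treatment yields a 44.1 kcal/mol barrier at ωB97M-V/def2-TZVP//B3LYP-D3(BJ)/def2-SVP in the gas phase, in free energy (low modes after Grimme, 1 atm), above the reactant at its lowest located minimum. A change of standard state then leaves a 44.1 kcal/mol barrier at ωB97M-V/def2-TZVP//B3LYP-D3(BJ)/def2-SVP in the gas phase, in free energy (low modes after Grimme, 1 M), above the reactant at its lowest located minimum.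

Where does the step lead? The step costs a 36.1 kcal/mol reaction energy at ωB97M-V/def2-TZVP//B3LYP-D3(BJ)/def2-SVP in the gas phase, in electronic energy, between the minima at the two ends of the path. It also shows a 44.9 kcal/mol reaction energy at B3LYP-D3(BJ)/def2-SVP in the gas phase, in electronic energy, between the minima at the two ends of the path. Full separation brings a 34.0 kcal/mol reaction energy at ωB97M-V/def2-TZVP//B3LYP-D3(BJ)/def2-SVP in the gas phase, in electronic energy, between the separate, relaxed molecules of the two sides. The blind forecast of 6.0 kcal/mol for the reaction energy in electronic energy between the separate, relaxed molecules of the two sides at ωB97M-V/def2-TZVP//B3LYP-D3(BJ)/def2-SVP in the gas phase proved 28.0 kcal/mol too low.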